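`CS(=O)(=O)[N:8]=[N+:1]=[N-:7].C1[CH:4]=[CH:3]1`

The ring of five reacting atoms at the saddle point of this step is the place to begin: N8, N1, N7, C3 and C4, in `CS(=O)(=O)[N:8]=[N+:1]=[N-:7].C1[CH:4]=[CH:3]1>>CS(=O)(=O)[N:8]1[N:1]=[N:7][C@@H:3]2C[C@H:4]12`.

As drawn, from left to right, this step is a 1,3-dipolar cycloaddition of an azide to an alkene.

Read the structures. N8 bears the methylsulfonyl group and stands at one end of the three-nitrogen chain, with N1 in the middle and N7 at the other end. C3 and C4 are the doubly bonded carbons of a three-membered carbon ring. N8-C4 and N7-C3 are the two new bonds, and in the product they close a five-membered ring fused to the three-membered one. C4-C3 drops to a single bond. N8-N1 drops to a single bond as well.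

A barrier for this step needs a level. The saddle point and the minima on both sides were optimised at B3LYP-D3(BJ)/def2-SVP, and every other level here is a single point on those structures. How high is the barrier at the geometry's own level, and what does each other level give? The setting, unless another is named: electronic energy, B3LYP-D3(BJ)/def2-SVP, the gas phase, with a barrier measured from the separated molecules. The calculation starts from an 8.4 kcal/mol barrier at B3LYP-D3(BJ)/def2-SVP in the gas phase, in electronic energy, above the separated molecules. What comes from the level that shares its basis set? That level has an 8.5 kcal/mol barrier at PBE0-D3(BJ)/def2-SVP//B3LYP-D3(BJ)/def2-SVP in the gas phase, in electronic energy, above the separated molecules. And the two levels on the other basis set? One of them has a 13.0 kcal/mol barrier at M06-2X/6-311+G(d,p)//B3LYP-D3(BJ)/def2-SVP in the gas phase, in electronic energy, above the separated molecules. The second has a 13.2 kcal/mol barrier at ωB97X-D/6-311+G(d,p)//B3LYP-D3(BJ)/def2-SVP in the gas phase, in electronic energy, above the separated molecules.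

Now the two ends of the step: what energy lies between them at each level? The geometry's own level yields a -52.4 kcal/mol reaction energy at B3LYP-D3(BJ)/def2-SVP in the gas phase, in electronic energy, between the separate, relaxed molecules of the two sides. Next stands a -60.4 kcal/mol reaction energy at PBE0-D3(BJ)/def2-SVP//B3LYP-D3(BJ)/def2-SVP in the gas phase, in electronic energy, between the separate, relaxed molecules of the two sides. Then comes a -55.2 kcal/mol reaction energy at M06-2X/6-311+G(d,p)//B3LYP-D3(BJ)/def2-SVP in the gas phase, in electronic energy, between the separate, relaxed molecules of the two sides. Beside it stands a -56.0 kcal/mol reaction energy at ωB97X-D/6-311+G(d,p)//B3LYP-D3(BJ)/def2-SVP in the gas phase, in electronic energy, between the separate, relaxed molecules of the two sides.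

Back to the barrier, with one question left: what is the gap between each level's value and that of the geometry's own level? Going from B3LYP-D3(BJ)/def2-SVP to PBE0-D3(BJ)/def2-SVP//B3LYP-D3(BJ)/def2-SVP, in electronic energy in the gas phase, moves the barrier, counted from the separated molecules, by 0.1 kcal/mol: the two values count as about the same. Turning to the other basis set, going from B3LYP-D3(BJ)/def2-SVP to M06-2X/6-311+G(d,p)//B3LYP-D3(BJ)/def2-SVP, in electronic energy in the gas phase, raises the barrier, counted from the separated molecules, by 4.6 kcal/mol. Finally, going from B3LYP-D3(BJ)/def2-SVP to ωB97X-D/6-311+G(d,p)//B3LYP-D3(BJ)/def2-SVP, in electronic energy in the gas phase, raises the barrier, counted from the separated molecules, by 4.8 kcal/mol.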